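`[CH:5]#[N+:7][O-:3].CO[C:2]1=[CH:6]C(=O)CCC1>>CO[C@@:2]12CCCC(=O)[C@@H:6]1[CH:5]=[N:7][O:3]2`

`Br[C:5]#[N+:7][O-:3].CO[C:2]1=[CH:6]C(=O)CCC1>>CO[C@@:2]12CCCC(=O)[C@@H:6]1[C:5](Br)=[N:7][O:3]2`

One class holds both reactions shown: taken from left to right as drawn, either one is a 1,3-dipolar cycloaddition of a nitrile oxide to an alkene.

Both reactions share one alkene partner, `CO[C:2]1=[CH:6]C(=O)CCC1`: a six-membered ring with a C2-C6 double bond, a methoxy group on C2 and a ketone carbonyl carbon next to C6. Beside it, the left-hand side of the hydrogen member holds the nitrile oxide `[CH:5]#[N+:7][O-:3]`, and that of the bromo member holds the nitrile oxide `[O-:3][N+:7]#[C:5]Br`. In each nitrile oxide, C5 is triply bonded to N7 and N7 is bonded to O3, with a positive formal charge on N7 and a negative one on O3. The right-hand side of each reaction is one molecule, `CO[C@@:2]12CCCC(=O)[C@@H:6]1[CH:5]=[N:7][O:3]2` for the hydrogen member and `CO[C@@:2]12CCCC(=O)[C@@H:6]1[C:5](Br)=[N:7][O:3]2` for the bromo member. In both members C5-C6 and O3-C2 form, and they close a ring of five atoms, C2, C6, C5, N7 and O3, which shares the C2-C6 bond with the six-membered ring. C2-C6 drops to a single bond, C5-N7 is drawn as a double bond, and the two formal charges are gone. The one group changed is the substituent on C5: a hydrogen atom in the hydrogen member, a bromine atom in the bromo member. On each side it sits directly on C5, an atom whose bonds change.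

The four numbers rest on the structures optimised at B3LYP-D3(BJ)/def2-SVP, on which the harmonic frequencies are computed at the same level; a reaction energy is, for both members, the difference between the separate, relaxed molecules of the two sides, left-hand side subtracted from right-hand side; lower means more negative or less positive, and a lower member is named only where the two differ by more than 1.0 kcal/mol; only the kind of energy changes; level and medium stay B3LYP-D3(BJ)/def2-SVP and the gas phase; a molecule's zero-point-corrected energy takes in, beside the electronic energy, the energy that its harmonic vibrations keep at absolute zero.

In electronic energy the reaction energy of the hydrogen member is -36.1 kcal/mol and that of the bromo member -42.7 kcal/mol; the difference comes to 6.6 kcal/mol, and the lower value belongs to the bromo member.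

For the reaction energy in the zero-point-corrected energy the calculation returns -32.2 kcal/mol for the hydrogen member and -40.2 kcal/mol for the bromo member; the bromo member's reaction energy is the lower of the two, by 8.0 kcal/mol.

The difference, the bromo member's reaction energy less the hydrogen member's, is what a formal exchange would cost or give: the bromo member's reaction forwards together with the hydrogen member's backwards.

The shifts from electronic energy to the zero-point-corrected energy are +3.9 kcal/mol (the hydrogen member) and +2.5 kcal/mol (the bromo member); the difference reads -6.6 kcal/mol in electronic energy and -8.0 kcal/mol in the zero-point-corrected energy and so changes by 1.4 kcal/mol.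

The count for this class covers 865 pairs built from 961 reactions: by size, reaction energies shift by 3.8 kcal/mol in the median and differences change by 0.3 kcal/mol; eight in ten differences change by no more than 0.6 kcal/mol; 624 pairs can be ranked in electronic energy, and in the zero-point-corrected energy the ranking is unchanged in 595, reversed in none and lost, as too close, in 29; this pair was itself counted.

Given a further pair from this class, estimate the difference in the zero-point-corrected energy by the one in electronic energy; eight times out of ten the two lie within 0.6 kcal/mol; the ranking is kept in 595 of 624 ranked pairs; single reaction energies are shifted at least twice as much, 3.8 kcal/mol against 0.3 kcal/mol in the median; the accuracy of the harmonic treatment is not what these counts test.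

The rule, applied to this pair, misses by 1.4 kcal/mol, outside the 0.6 kcal/mol allowed; in electronic energy as in the zero-point-corrected energy, the lower reaction energy belongs to the bromo member.

How often such an estimate holds was counted on some computed cases of the class; for further cases it may hold less often.

On the same geometries the more reliable ωB97M-V/def2-TZVP gives electronic reaction energies of -44.4 kcal/mol for the hydrogen member and -51.5 kcal/mol for the bromo member.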